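What sits on the reacting atoms? In `[C-:2]#[N+:9][CH2:5]CC(OC)OC`, C5 is a methylene carbon bound to N9 of the isocyano group and to the next methylene carbon of the chain. N9 carries a formal positive charge and the terminal atom C2 a formal negative charge, and a triple bond joins the two. The neighbouring methylene carbon is bonded in turn to a carbon bearing two methoxy groups, two bonds away from C5.

What has to change? The step drawn here, read from left to right, is a rearrangement of an isocyanide to a nitrile. C5-C2 forms and C5-N9 breaks, giving `COC(CCC#N)OC`. The chain and both methoxy groups stay as drawn.

What should the crossing look like, and what should it cost? The forecaster reasoned that the methoxy groups lay too far away to exert anything beyond a weak inductive effect. It pictured a tight three-centre arrangement with C5 bridging N9 and C2. Both partial bonds were expected to be stretched to a close pair of distances. The forecaster reasoned that a saturated carbon offered no lone pair or pi system to support such a bridge. It also argued that the triple bond would have to be disturbed to accommodate it. A primary carbon was expected to migrate less easily than a more substituted one.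

How far along should each bond be at that point? By bond order is meant the Wiberg bond order in the IAO basis, by charge the IAO charge, at B3LYP-D3(BJ)/def2-SVP. The forecaster argued that the breaking bond started from a shorter reference length than the forming bond ended at. It concluded that C5-N9 would be further along than C5-C2.

How long are the two bonds at the crossing? At the two ends of the path, the calculation has C5-N9 measuring 1.42 Å at the reactant end of the path and C5-C2 measuring 1.46 Å at the product end of the path. The optimised saddle point has 1.82 Å for C5-C2 and 1.88 Å for C5-N9 at the transition state. For the bond being made, the forecast of 1.85 Å for C5-C2 was 0.03 Å too long, which counts as a hit. The forecast of 1.80 Å for C5-N9 was 0.08 Å too short, which counts as a hit.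

How far has each bond come? The same structure carries C5-C2 with a bond order of 0.54 and C5-N9 with a bond order of 0.44. C5-C2 has made 49% of its change in bond order, and C5-N9 has made 58% of its change in bond order. The blind forecast that C5-N9 would be further along than C5-C2 at the transition state has the numbers leaning in its favour: they put C5-N9 ahead, though not by enough on every measure for a firm call.

Where between the two ends does the crossing lie? On average the two forming and breaking bonds stand at 54% of their change in bond order at the transition state, and the saddle point is central. Along the whole route, the path has a single stage.

How high is the climb? Here energies are given in electronic energy at ωB97M-V/def2-TZVP//B3LYP-D3(BJ)/def2-SVP in the gas phase, unless something else is named, and a barrier is counted from the reactant at its lowest located minimum. The calculation gives a 37.7 kcal/mol barrier in electronic energy above the reactant at its lowest located minimum at ωB97M-V/def2-TZVP//B3LYP-D3(BJ)/def2-SVP in the gas phase. The blind forecast of 39.0 kcal/mol for the barrier in electronic energy above the reactant at its lowest located minimum at ωB97M-V/def2-TZVP//B3LYP-D3(BJ)/def2-SVP in the gas phase was 1.3 kcal/mol too high, which counts as a hit.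

Where does the step end? The route from isocyanide to nitrile closes with a -20.5 kcal/mol reaction energy in electronic energy between the separate, relaxed molecules of the two sides at ωB97M-V/def2-TZVP//B3LYP-D3(BJ)/def2-SVP in the gas phase.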